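What barrier and what transition state belong to the step `C1CC1[N+:2](=[CH2:7])[O-:6].C[C:1]#[C:8]C=O>>C[C:1]1=[C:8](C=O)[O:6][N:2](C2CC2)[CH2:7]1`?

The first thing the forecaster thought on seeing the structures was that the aldehyde on C8 should polarise the triple bond. As drawn, from left to right, this step is a 1,3-dipolar cycloaddition of a nitrone to an alkyne. Partner A is `[CH2:7]=[N+:2]([O-:6])C1CC1`, which bears N2, O6 and C7, and partner B is `C[C:1]#[C:8]C=O`, which bears C1 and C8. Two bonds form, C7-C1 and O6-C8. The product is a five-membered ring that holds a carbon-carbon double bond, with the aldehyde on C8, the methyl group on C1 and the cyclopropyl group on N2.

The forecaster reasoned that C1 would be the electrophilic end of the alkyne. It mistakenly thought that the open carbon C7 would be the nucleophilic end of partner A; in a nitrone that end is the oxygen. The forecaster expected C7-C1 to be the more advanced of the two new bonds at the saddle point. It argued that O6-C8 should trail because C8 sits next to the aldehyde. From this the forecaster inferred a figure for each forming distance. The forecaster reasoned that the activated alkyne would put the saddle point early on the path, with long forming distances. The forecaster judged that organising the cyclic array should cost free energy, and that one aldehyde would give only modest activation. From these two thoughts the forecaster inferred a figure for the barrier above the complex of the two partners.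

Now the calculation. Its saddle point has a single imaginary frequency of 437i cm-1. For the carbon-carbon bond, the optimised structure has C7-C1 measuring 1.98 Å at the transition state. The forecast of 2.15 Å for C7-C1 came out 0.17 Å too long. The carbon-oxygen bond comes in with O6-C8 measuring 2.44 Å. The forecast of 2.45 Å for O6-C8 came out 0.01 Å too long, which counts as a hit. The finished ring has C7-C1 measuring 1.51 Å at the product end of the path and O6-C8 measuring 1.37 Å.

Lengths are one measure and bond orders another. By bond order is meant the Wiberg bond order in the IAO basis, by charge the IAO charge, at B3LYP-D3(BJ)/def2-SVP. The saddle point has C7-C1 with a bond order of 0.45 at the transition state and O6-C8 with a bond order of 0.18. Among the bonds already present in the reactants are C1-C8 with a bond order of 2.34, C7-N2 with a bond order of 1.31 and N2-O6 with a bond order of 1.31. Set against the whole path, C7-C1 has made 44% of its change in bond order, and O6-C8 has made 17% of its change in bond order. The two forming bonds have made 30% of their change in bond order on average. The blind forecast that the transition state would be early holds: the saddle point is early. Turning to the motion over the saddle, of the stretching of the two forming bonds in the imaginary mode, C7-C1 makes up 96%.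

Energies come last. Energies are given in free energy (harmonic, 1 M) at ωB97M-V/def2-TZVP//B3LYP-D3(BJ)/def2-SVP in the gas phase, unless something else is named, and a barrier is counted from the complex of the two partners. The step as a whole carries a reaction energy of -35.7 kcal/mol in free energy (harmonic, 1 M) between the minima at the two ends of the path at ωB97M-V/def2-TZVP//B3LYP-D3(BJ)/def2-SVP in the gas phase. To reach the saddle point each partner must change shape, and the electronic distortion energy of partner A at B3LYP-D3(BJ)/def2-SVP in the gas phase, 11.9 kcal/mol, and that of partner B, 11.8 kcal/mol, are about the same. Once distorted, the partners meet with an electronic interaction energy of -19.9 kcal/mol between the two distorted partners at the transition state at B3LYP-D3(BJ)/def2-SVP in the gas phase. The 11.9 kcal/mol of electronic energy to distort partner A, the 11.8 kcal/mol of electronic energy to distort partner B and the electronic interaction energy of -19.9 kcal/mol between them add up to the barrier of 3.8 kcal/mol in electronic energy above the separated molecules at B3LYP-D3(BJ)/def2-SVP in the gas phase. For the step as drawn, the calculation arrives at a barrier in free energy (harmonic, 1 M) above the complex of the two partners at ωB97M-V/def2-TZVP//B3LYP-D3(BJ)/def2-SVP in the gas phase that comes to 20.3 kcal/mol. The blind forecast of 22.0 kcal/mol for the barrier in free energy (harmonic, 1 M) above the complex of the two partners at ωB97M-V/def2-TZVP//B3LYP-D3(BJ)/def2-SVP in the gas phase came out 1.7 kcal/mol too high, which counts as a hit.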